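`[H]/N=[C:7](/[CH2:5][CH:6]=O)[CH2:9]C`

Four carbon atoms, C5, C6, C7 and C9, make up the ring of reacting atoms at the saddle point. The starting molecule is `[H]/N=[C:7](/[CH2:5][CH:6]=O)[CH2:9]C`. In it C7 is the imine carbon; it carries the methylene C5 on one side and the methylene C9 of an ethyl group on the other. C5 in turn holds the aldehyde carbon C6.

Which bonds have to change to reach `N=[C:7]=[CH2:5]` and `C[CH2:9][CH:6]=O`? The bond C9-C6 forms. The bond C5-C6 breaks, and the bond C9-C7 breaks as well. What remains of C5-C7 rises to a double bond. The ethyl group thus ends up on the aldehyde carbon, and the nitrogen keeps a chain of two carbons.

Where do the geometries come from? The saddle point and the minima on both sides of it were optimised at B3LYP-D3(BJ)/def2-SVP in the gas phase. Every other level named below is a single point on those structures.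

What convention do the energies follow? Here what follows is electronic energy at B3LYP-D3(BJ)/def2-SVP in the gas phase wherever nothing else is named, with each barrier counted from the minimum at the reactant end of the path.

How high is the barrier at each level? In the calculation, with the saddle point and the minima on both sides kept as optimised at B3LYP-D3(BJ)/def2-SVP, the barrier in electronic energy above the minimum at the reactant end of the path in the gas phase comes to 89.5 kcal/mol at B3LYP-D3(BJ)/def2-SVP, 89.7 kcal/mol at B3LYP/def2-SVP and 93.2 kcal/mol at ωB97M-V/def2-TZVP.

What does the step cost between its two ends? At the geometry's own level the result is a reaction energy of 26.7 kcal/mol in electronic energy between the minima at the two ends of the path at B3LYP-D3(BJ)/def2-SVP in the gas phase. The single points on the same structures yield a reaction energy of 24.9 kcal/mol in electronic energy between the minima at the two ends of the path at B3LYP/def2-SVP//B3LYP-D3(BJ)/def2-SVP in the gas phase. The remaining level returns a reaction energy of 27.1 kcal/mol in electronic energy between the minima at the two ends of the path at ωB97M-V/def2-TZVP//B3LYP-D3(BJ)/def2-SVP in the gas phase.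

How does the barrier differ from that of the geometry's own level? For one comparison, going from B3LYP-D3(BJ)/def2-SVP to B3LYP/def2-SVP//B3LYP-D3(BJ)/def2-SVP, in electronic energy in the gas phase, moves the barrier, counted from the minimum at the reactant end of the path, by 0.2 kcal/mol, which counts as about the same. For the other, going from B3LYP-D3(BJ)/def2-SVP to ωB97M-V/def2-TZVP//B3LYP-D3(BJ)/def2-SVP, in electronic energy in the gas phase, raises the barrier, counted from the minimum at the reactant end of the path, by 3.7 kcal/mol.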